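`O=c1o[cH:6][cH:9][cH:1][c:2]1F.C[Si](C)(C)[C:5]#[CH:7]>>C[Si](C)(C)[C:5]1=[CH:7][C@H:6]2OC(=O)[C@:2]1(F)[CH:1]=[CH:9]2`

`O=c1o[cH:6][cH:9][cH:1][c:2]1F.CC(C)(C)[C:5]#[CH:7]>>CC(C)(C)[C:5]1=[CH:7][C@@H:6]2OC(=O)[C@@:2]1(F)[CH:1]=[CH:9]2`

The two reactions shown share their class: either one, taken from left to right as drawn, is a Diels-Alder reaction of a 2-pyrone with an alkyne.

The one change between the two structures is the group on C5: trimethylsilyl in the trimethylsilyl member, tert-butyl in the tert-butyl member. The left-hand side of each reaction holds two molecules. One is the same in both members: a six-membered ring made up of the ring oxygen, the carbonyl carbon and the four carbons C2, C1, C9 and C6, with fluorine on C2 and the ring oxygen on C6. The other is a terminal alkyne, with hydrogen on C7 and the varied group on C5. The right-hand side of each reaction holds one bridged bicycle. In both members it has two new bonds, C2-C5 and C6-C7. No link between two atoms is gone. C5-C7 drops to a double bond, C2-C1 and C9-C6 drop to single bonds, and C1-C9 rises to a double bond. C2 and C6 are now the bridgeheads, joined by three bridges: the ester group, C1-C9 and C5-C7. On the left-hand side the varied group sits on the alkyne carbon C5. On the right-hand side it sits on the ring carbon C5, which carries the new bond C2-C5. On each side, then, it stands on an atom whose bonds change.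

The same structures, those optimised at B3LYP-D3(BJ)/def2-SVP, are used at both levels; which member has the lower, that is the more negative, reaction energy is said only for differences above 1.0 kcal/mol; both reaction energies are defined alike: the difference between the separate, relaxed molecules of the two sides, with the left-hand side subtracted; what is compared throughout is the electronic reaction energy in the gas phase.

Taken at M06-2X/def2-TZVP, the reaction energy is -31.9 kcal/mol in the trimethylsilyl member's case and -35.3 kcal/mol in the tert-butyl member's: a difference of 3.4 kcal/mol, and the tert-butyl member lies lower.

At ωB97M-V/def2-TZVP, -36.5 kcal/mol is computed as the reaction energy of the trimethylsilyl member, -40.3 kcal/mol as that of the tert-butyl member, so that the tert-butyl member lies 3.8 kcal/mol lower.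

On paper, the tert-butyl member's reaction forwards and the trimethylsilyl member's backwards add up to an exchange, whose energy is the tert-butyl member's reaction energy less the trimethylsilyl member's.

On going from M06-2X/def2-TZVP to ωB97M-V/def2-TZVP the reaction energy of the trimethylsilyl member shifts by -4.6 kcal/mol, the one of the tert-butyl member by -5.0 kcal/mol; the difference was -3.4 kcal/mol and becomes -3.8 kcal/mol: a change of 0.4 kcal/mol.

From 315 reactions of this class 533 pairs were formed and counted: 0.5 kcal/mol is the median size of a difference's change, 4.8 kcal/mol that of a reaction energy's shift; in eight pairs out of ten the change is 0.8 kcal/mol or less; for the 421 pairs that can be ranked at M06-2X/def2-TZVP, the ranking at ωB97M-V/def2-TZVP is the same in 389, reversed in none and too close to call in 32; this pair was itself counted.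

Given a further pair from this class, the difference at ωB97M-V/def2-TZVP can be put equal to the one at M06-2X/def2-TZVP, a rule that is off by 0.8 kcal/mol or less eight times out of ten; in 389 of the 421 ranked pairs the lower member stays the same; single reaction energies are shifted at least twice as much, 4.8 kcal/mol against 0.5 kcal/mol in the median; whether either level is right in itself, these counts do not say.

This pair's own difference changes by 0.4 kcal/mol between the two settings, within the rule's 0.8 kcal/mol; and the tert-butyl member keeps the lower reaction energy from M06-2X/def2-TZVP to ωB97M-V/def2-TZVP.

How often such an estimate holds was counted on some computed cases of the class; for further cases it may hold less often.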